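I start with the bonds. In `CC(=O)[C@H:8]1[CH:3]=[C:4](C(F)(F)F)[O:6]1>>CC(=O)/[CH:8]=[CH:3]/[C:4](C(F)(F)F)=[O:6]`, O6-C8 is the bond that breaks. C3-C8 rises to a double bond. O6-C4 rises to a double bond. C4-C3 drops to a single bond. As drawn, from left to right, this step is a four-electron ring opening of a 2H-oxete.

Now I read the reactant atom by atom. `CC(=O)[C@H:8]1[CH:3]=[C:4](C(F)(F)F)[O:6]1` is a four-membered ring with one oxygen in it. C8 is the saturated ring carbon. It bears one hydrogen and the carbonyl group that takes no part in the change. O6 bridges C8 and C4. C4 also bears the trifluoromethyl group. C3 bears one hydrogen and stands between C8 and C4. The ring double bond is C4-C3.

I turn to the other side. `CC(=O)/[CH:8]=[CH:3]/[C:4](=[O:6])C(F)(F)F` is an open chain. The carbonyl group on C8 is still in place. C8 and C3 now share the double bond. C4 keeps the trifluoromethyl group and now carries O6 as a carbonyl oxygen. So O6 has lost its link to C8 and keeps C4 alone. That leaves the two carbonyl groups on either side of C3-C8.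

I have the drawn change. I want energies and bond orders along the path, and I fix their terms. Barriers are counted from the minimum at the reactant end of the path; unless something else is named they are given in electronic energy, in the gas phase, at B3LYP-D3(BJ)/def2-SVP. By bond order is meant the Wiberg bond order in the IAO basis.

I walk from the reactant end. The pair to watch is O6 and C8. The point at 5% of the stretch of the path in which the bonds change has an electronic energy at B3LYP-D3(BJ)/def2-SVP in the gas phase of 12.7 kcal/mol above the minimum at the reactant end of the path, with 1.64 Å for O6-C8 (bond order 0.84).

Where does the transition state lie as O6-C8 breaks? The transition state lies at 52% of the stretch of the path in which the bonds change.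

How high is the saddle point on the way to breaking O6-C8? The calculation finds a 25.5 kcal/mol barrier above the minimum at the reactant end of the path, in electronic energy at B3LYP-D3(BJ)/def2-SVP in the gas phase. Beside it stands a 29.2 kcal/mol barrier above the minimum at the reactant end of the path, in electronic energy at ωB97M-V/def2-TZVP//B3LYP-D3(BJ)/def2-SVP in the gas phase.

How far has O6-C8 come at the transition state? Early or late is judged here by the bond order: the breaking bond has come 46% of its way at the transition state (early under 40%, late over 60%), which makes it central; the place on the way, in per cent of the stretch, is a second measure.

And where on the stretch does O6-C8 reach the midpoint of its change? O6-C8 has made half of its change by 55% of the stretch of the path in which the bonds change. Along the path the bonds change in one stage.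

I go on toward the product side and look at O6-C8 once more. The point at 73% of the stretch of the path in which the bonds change has an electronic energy at B3LYP-D3(BJ)/def2-SVP in the gas phase of 21.1 kcal/mol above the minimum at the reactant end of the path, with 2.12 Å for O6-C8 (bond order 0.27). At 73% of that stretch the path is not yet at its end: the energy there lies 49.7 kcal/mol above the minimum at the product end of the path. The step has a reaction energy between the minima at the two ends of the path, in electronic energy at B3LYP-D3(BJ)/def2-SVP in the gas phase that comes to -28.6 kcal/mol.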